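The bonds to be made and broken can be named by their atom labels once the reaction is drawn: `CN(C)C(=O)[CH:2]=[N+:7]=[N-:4].COC[C:8]#[CH:6]>>COC[C:8]1=[CH:6][C@H:2](C(=O)N(C)C)[N:7]=[N:4]1`. The step drawn here, read from left to right, is a 1,3-dipolar cycloaddition of a diazo compound to an alkyne. Two bonds form, C2-C6 and N4-C8, and the drawing shows none that breaks. In the diazo compound, C2 carries one hydrogen and a dimethylamide group, attached through its carbonyl carbon, and it is doubly bonded to N7. N7 bears the formal positive charge, and the terminal N4 bears the formal negative charge. The alkyne has a hydrogen on its terminal carbon C6, while C8 carries a methoxymethyl group through that group's methylene end. The pairing as drawn joins the carbon with the dimethylamide group to the hydrogen-bearing end of the alkyne. C2-N7 drops to a single bond, and C6-C8 changes from a triple bond to a double bond. The product is a five-membered ring, running C2, N7, N4, C8, C6, and it carries no formal charge. C2 is a stereocentre in the product, drawn with one defined configuration, and its four neighbours are hydrogen, the carbonyl carbon, N7 and C6. The level is B3LYP-D3(BJ)/def2-SVP throughout, and the kind of energy is electronic; as its zero a barrier has the separated molecules; nothing was optimised in a solvent model: the gas-phase geometries are kept, and the energy in such a model is computed on them as they are. This step's barrier stands at 16.8 kcal/mol in a conductor-like polarizable continuum model of acetonitrile and at 15.9 kcal/mol in the SMD (solvation model based on density) continuum model of acetonitrile, a shift of -0.9 kcal/mol with the change of model. With 520 steps of this class counted, the same change of model shifts the barrier by -0.8 kcal/mol in the median, and by -1.3 kcal/mol to -0.2 kcal/mol in eight of ten; this step is one of the counted; it lies within that span. When a further step of the class is taken up, its barrier in the conductor-like model of acetonitrile less 0.8 kcal/mol stands for the one in the SMD model of acetonitrile; the margin on that is 0.6 kcal/mol, the span's greatest distance from the median; the margin tells how well the one model's barrier can stand in for the other's, nothing on either model's accuracy; with 0.6 kcal/mol of margin on 0.8 kcal/mol, eight cases of ten share the sign of the shift, while its size runs from -1.3 kcal/mol to -0.2 kcal/mol. Carried out on this step, the rule gives 16.8 kcal/mol less 0.8 kcal/mol, that is 16.0 kcal/mol, beside 15.9 kcal/mol computed in the SMD model of acetonitrile, so that 0.1 kcal/mol lies between the two, inside the margin; without the 0.8 kcal/mol of the rule the gap is 0.9 kcal/mol.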